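The drawn structures tell me where to look: `NC(=O)[NH:9][CH:4]=O>>[H][H].NC(=O)[N:9]=[C:4]=O`. I start at N9. It carries H9 and stands between two carbonyl carbons. One of them, outside the reacting atoms, also bears an amino group. The other is C4, which bears H4 and a doubly bonded oxygen, so C4 is a formyl carbon. H9 and H4 sit on neighbouring atoms, with N9 and C4 joined to each other.

Now I read off the changes. The H9-H4 bond forms. N9-H9 breaks. C4-H4 breaks. N9-C4 rises to a double bond. So two bonds to hydrogen are lost and one new bond appears, and the two hydrogens leave as one molecule. The amino-bearing carbonyl group stays on N9 and takes no part. At the saddle point the reacting atoms N9, H9, H4 and C4 form a ring of four atoms.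

I fix the geometry next. The saddle point and the minima on both sides were optimised at B3LYP-D3(BJ)/def2-SVP. Every other level here is a single point on those geometries. That leaves me with plain questions. How high is this four-atom saddle point at the level of the geometry? What do the two single points give for it? And what separates the two ends of the path?

I settle the convention now: what follows is electronic energy at B3LYP-D3(BJ)/def2-SVP in the gas phase wherever nothing else is named, with each barrier counted from the minimum at the reactant end of the path. I begin where the structures were found. There the calculation gives a 75.8 kcal/mol barrier in electronic energy above the minimum at the reactant end of the path at B3LYP-D3(BJ)/def2-SVP in the gas phase. I keep the geometries and change the level. Next comes an 80.3 kcal/mol barrier in electronic energy above the minimum at the reactant end of the path at M06-2X/def2-TZVP//B3LYP-D3(BJ)/def2-SVP in the gas phase. The remaining single point brings a 78.7 kcal/mol barrier in electronic energy above the minimum at the reactant end of the path at ωB97M-V/def2-TZVP//B3LYP-D3(BJ)/def2-SVP in the gas phase.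

Now the two ends of the path, with the hydrogen molecule gone from the formyl carbon and N9. I take the levels in the same order. I start with a 17.5 kcal/mol reaction energy in electronic energy between the minima at the two ends of the path at B3LYP-D3(BJ)/def2-SVP in the gas phase. Then I have a 17.6 kcal/mol reaction energy in electronic energy between the minima at the two ends of the path at M06-2X/def2-TZVP//B3LYP-D3(BJ)/def2-SVP in the gas phase. I close this question with an 18.4 kcal/mol reaction energy in electronic energy between the minima at the two ends of the path at ωB97M-V/def2-TZVP//B3LYP-D3(BJ)/def2-SVP in the gas phase.

One job remains: I set each single-point barrier against the level of the geometry, keeping my order. For the first of them, in electronic energy in the gas phase, the change from B3LYP-D3(BJ)/def2-SVP to M06-2X/def2-TZVP//B3LYP-D3(BJ)/def2-SVP raises the barrier, counted from the minimum at the reactant end of the path, by 4.5 kcal/mol. For the second, in electronic energy in the gas phase, the change from B3LYP-D3(BJ)/def2-SVP to ωB97M-V/def2-TZVP//B3LYP-D3(BJ)/def2-SVP raises the barrier, counted from the minimum at the reactant end of the path, by 2.9 kcal/mol.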